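`C/[N:2]=[CH:1]\[C:8](C)=[C:6](/C)O`

Notes to self on this one. At the reacting atoms as drawn, N2 carries a methyl group, C1 a lone hydrogen, C8 a methyl group, and C6 a methyl group plus a hydroxyl group: `C/[N:2]=[CH:1]\[C:8](C)=[C:6](/C)O>>C[N:2]1[CH:1]=[C:8](C)[C@:6]1(C)O`. Sorted by what happens to the bonds, this step stands with steps that start from one molecule, from a public data set, recomputed at one level, in which likewise a carbon-nitrogen bond forms, a carbon-carbon single bond becomes a double bond, a carbon-carbon double bond becomes a single bond and a carbon-nitrogen double bond becomes a single bond. Of a structure only the changing bonds, and which of them have an atom in common, decide on membership; 9 non-hydrogen atoms is the largest member's size. The reactant is an open chain with an imine at one end and an enol at the other. N2 is double-bonded to C1, C1 is single-bonded to C8, and C8 is double-bonded to C6, the carbon with the hydroxyl group. N2 and C6 are the two ends of this four-atom stretch, and in the reactant they share no bond. In the step the nitrogen attacks the enol end: the C6-N2 bond forms. C6-C8 drops to a single bond, C8-C1 rises to a double bond, and C1-N2 drops to a single bond. At the saddle point the reacting atoms form a ring of four atoms. The product is a four-membered ring of N2, C1, C8 and C6, with its one double bond between C1 and C8. N2 now bears three single bonds, and C6 is a stereocentre holding nitrogen, C8, methyl and hydroxyl. The two barriers are taken from the minimum at the reactant end of the path; one level serves throughout, B3LYP-D3(BJ)/def2-SVP in the gas phase, for geometries and harmonic frequencies too; in this class one molecule passes through the saddle point. No vibration is ever at rest; what all of them keep at absolute zero is the zero-point energy, and its change enters the barrier. This step's barrier: 47.8 kcal/mol in electronic energy, 46.6 kcal/mol with zero-point energy; the correction is -1.2 kcal/mol. 212 steps counted for the class: a median correction of -1.3 kcal/mol, four in five between -2.0 kcal/mol and -0.8 kcal/mol; this step's correction lies inside that range. Taking 1.3 kcal/mol off the electronic barrier of each of these steps gave the one with zero-point energy to within 0.7 kcal/mol in at least four cases in five: the margin to keep. Tried on this step: 47.8 kcal/mol with 1.3 kcal/mol taken off comes to 46.5 kcal/mol; the calculation gives 46.6 kcal/mol: 0.1 kcal/mol off, inside the margin.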